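Student: How high is the barrier for this step, and how much does the number differ from one level of theory to another?

Tutor: Begin with the bonds to be made and broken, which the drawing shows: `CC(C)[S@@:7]([CH2:2][CH:9]=[CH2:6])=[N:3]C(=O)C1CC1>>CC(C)[S:7][N:3](C(=O)C1CC1)[CH2:6][CH:9]=[CH2:2]`. C6-N3 forms and C2-S7 breaks. Now walk along the three-carbon chain. On the left, C2 is the methylene carbon bound to S7, C9 is the middle carbon, and C6 is the terminal carbon of the double bond. On the right, C6 is the methylene carbon, now bound to N3, and C2 is the terminal carbon. So C9-C2 rises to a double bond and C6-C9 drops to a single bond, as does S7-N3. S7 keeps its isopropyl group and stays joined to N3, and N3 keeps its cyclopropanecarbonyl group.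

The step drawn here, read from left to right, is a [2,3] rearrangement of an allyl sulfilimine to an N-allyl sulfenamide.

The structures name the bonds, and the energies need a calculation. The saddle point and the minima on both sides were optimised at B3LYP-D3(BJ)/def2-SVP, and every other level here is a single-point calculation on those geometries. That leaves three questions. How high does the saddle point stand at the level of the geometry? What do the other levels give for it? How far is each of them from the first?

One convention for what comes: unless the sentence names something else, read every energy as electronic energy at B3LYP-D3(BJ)/def2-SVP in the gas phase and every barrier as measured from the reactant at its lowest located minimum.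

For the saddle point of this step, the calculation returns a barrier of 13.8 kcal/mol in electronic energy above the reactant at its lowest located minimum at B3LYP-D3(BJ)/def2-SVP in the gas phase. Another level, with its own functional and basis set, gives a barrier of 19.5 kcal/mol in electronic energy above the reactant at its lowest located minimum at M06-2X/6-31G(d)//B3LYP-D3(BJ)/def2-SVP in the gas phase. A third level brings a barrier of 21.0 kcal/mol in electronic energy above the reactant at its lowest located minimum at ωB97X-D/6-311+G(d,p)//B3LYP-D3(BJ)/def2-SVP in the gas phase. The fourth shares its functional with the third and has another basis set, and it gives a barrier of 23.7 kcal/mol in electronic energy above the reactant at its lowest located minimum at ωB97X-D/def2-TZVP//B3LYP-D3(BJ)/def2-SVP in the gas phase.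

What about the other end of the step, the product with its new C6-N3 bond? The level of the geometry delivers a reaction energy that comes to -27.5 kcal/mol in electronic energy between the reactant and the product, each at its lowest located minimum at B3LYP-D3(BJ)/def2-SVP in the gas phase. The second level has a reaction energy that comes to -27.9 kcal/mol in electronic energy between the reactant and the product, each at its lowest located minimum at M06-2X/6-31G(d)//B3LYP-D3(BJ)/def2-SVP in the gas phase. The third reports a reaction energy that comes to -25.9 kcal/mol in electronic energy between the reactant and the product, each at its lowest located minimum at ωB97X-D/6-311+G(d,p)//B3LYP-D3(BJ)/def2-SVP in the gas phase. The fourth yields a reaction energy that comes to -21.7 kcal/mol in electronic energy between the reactant and the product, each at its lowest located minimum at ωB97X-D/def2-TZVP//B3LYP-D3(BJ)/def2-SVP in the gas phase.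

Now the barriers once more, each set against the level of the geometry, in the same order of levels. Going from B3LYP-D3(BJ)/def2-SVP to M06-2X/6-31G(d)//B3LYP-D3(BJ)/def2-SVP, in electronic energy in the gas phase, raises the barrier, counted from the reactant at its lowest located minimum, by 5.7 kcal/mol. Next, going from B3LYP-D3(BJ)/def2-SVP to ωB97X-D/6-311+G(d,p)//B3LYP-D3(BJ)/def2-SVP, in electronic energy in the gas phase, raises the barrier, counted from the reactant at its lowest located minimum, by 7.2 kcal/mol. Finally, going from B3LYP-D3(BJ)/def2-SVP to ωB97X-D/def2-TZVP//B3LYP-D3(BJ)/def2-SVP, in electronic energy in the gas phase, raises the barrier, counted from the reactant at its lowest located minimum, by 9.9 kcal/mol.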